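In `CO[B:5](OC)[CH2:2]/[CH:8]=[CH:1]/Cl` the boron atom B5 carries two methoxy groups and the methylene carbon C2. C2 is joined to C8, and C8 is doubly bonded to C1, the carbon that bears the chlorine. The other molecule, `C[CH:6]=[O:4]`, has a carbonyl carbon C6 with a methyl group and a hydrogen, doubly bonded to O4.

Which bonds must change to reach `CO[B:5](OC)[O:4][C@@H:6](C)[C@H:1](Cl)[CH:8]=[CH2:2]`? C1-C6 forms and B5-O4 forms, while C2-B5 breaks. C8-C2 rises to a double bond, C1-C8 drops to a single bond, and O4-C6 drops to a single bond. In the product C1 and C6 are both stereocentres, the chlorine on one and the methyl group on the other, and the vinyl group ends in C2.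

What shape do the reacting atoms take where these changes happen? At the saddle point C1, C6, O4, B5, C2 and C8 form a ring of six atoms, and the calculation finds it as a boat. The saddle point and the minima on both sides were optimised at B3LYP-D3(BJ)/def2-SVP; each of the other levels is a single point on those structures.

How high is the barrier, and how does the number differ from level to level? A convention comes before any energy: unless something else is named, an energy here is an electronic energy at B3LYP-D3(BJ)/def2-SVP in the gas phase, and a barrier is counted from the separated molecules. At the geometry's own level the calculation gives a barrier of 7.6 kcal/mol in electronic energy above the separated molecules at B3LYP-D3(BJ)/def2-SVP in the gas phase.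

What do the other levels give for the same climb? The next one yields a barrier of 18.2 kcal/mol in electronic energy above the separated molecules at B3LYP/6-31G(d)//B3LYP-D3(BJ)/def2-SVP in the gas phase. Then comes a barrier of 5.3 kcal/mol in electronic energy above the separated molecules at PBE0-D3(BJ)/def2-SVP//B3LYP-D3(BJ)/def2-SVP in the gas phase. A further single point has a barrier of 17.2 kcal/mol in electronic energy above the separated molecules at ωB97X-D/6-311+G(d,p)//B3LYP-D3(BJ)/def2-SVP in the gas phase. The remaining level returns a barrier of 17.8 kcal/mol in electronic energy above the separated molecules at ωB97X-D/def2-TZVP//B3LYP-D3(BJ)/def2-SVP in the gas phase.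

What of the energy between the two sides? The geometry's own level has a reaction energy in electronic energy between the separate, relaxed molecules of the two sides at B3LYP-D3(BJ)/def2-SVP in the gas phase that comes to -46.2 kcal/mol. Next stands a reaction energy in electronic energy between the separate, relaxed molecules of the two sides at B3LYP/6-31G(d)//B3LYP-D3(BJ)/def2-SVP in the gas phase that comes to -38.9 kcal/mol. The third level shows a reaction energy in electronic energy between the separate, relaxed molecules of the two sides at PBE0-D3(BJ)/def2-SVP//B3LYP-D3(BJ)/def2-SVP in the gas phase that comes to -48.1 kcal/mol. After that stands a reaction energy in electronic energy between the separate, relaxed molecules of the two sides at ωB97X-D/6-311+G(d,p)//B3LYP-D3(BJ)/def2-SVP in the gas phase that comes to -41.4 kcal/mol. The list closes with a reaction energy in electronic energy between the separate, relaxed molecules of the two sides at ωB97X-D/def2-TZVP//B3LYP-D3(BJ)/def2-SVP in the gas phase that comes to -40.7 kcal/mol.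

Which way, and by how much, does each level shift the barrier against the geometry's own? In electronic energy in the gas phase, the change from B3LYP-D3(BJ)/def2-SVP to B3LYP/6-31G(d)//B3LYP-D3(BJ)/def2-SVP raises the barrier, counted from the separated molecules, by 10.6 kcal/mol. In electronic energy in the gas phase, the change from B3LYP-D3(BJ)/def2-SVP to PBE0-D3(BJ)/def2-SVP//B3LYP-D3(BJ)/def2-SVP lowers the barrier, counted from the separated molecules, by 2.3 kcal/mol. In electronic energy in the gas phase, the change from B3LYP-D3(BJ)/def2-SVP to ωB97X-D/6-311+G(d,p)//B3LYP-D3(BJ)/def2-SVP raises the barrier, counted from the separated molecules, by 9.6 kcal/mol. In electronic energy in the gas phase, the change from B3LYP-D3(BJ)/def2-SVP to ωB97X-D/def2-TZVP//B3LYP-D3(BJ)/def2-SVP raises the barrier, counted from the separated molecules, by 10.2 kcal/mol.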